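`C1CC1[N+:9](=[CH2:3])[O-:2].N#CC[CH:5]=[CH2:8]`

Let us start from the bonds. C3-C8 forms and O2-C5 forms. Those are the two new bonds, and they join `C1CC1[N+:9](=[CH2:3])[O-:2]` to `N#CC[CH:5]=[CH2:8]`. C3-N9 drops to a single bond, and C8-C5 drops to a single bond as well. In the drawn product, `N#CC[C@H:5]1[O:2][N:9](C2CC2)[CH2:3][CH2:8]1`, the cyclopropyl group still stands on N9 and the cyanomethyl arm stands on C5, next to O2. At the saddle point the reacting atoms form a ring of five atoms, and the approach is endo.

We located that saddle point, and the minima on both sides of it, at B3LYP-D3(BJ)/def2-SVP in the gas phase. All other levels on our board are single points on those geometries. What we want to know is this: how high is the barrier at the geometry's own level, and what does each of the other levels do to it? And what part of it is the dispersion term?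

Before we write any energy, the convention: what follows is electronic energy at B3LYP-D3(BJ)/def2-SVP in the gas phase wherever nothing else is named, with each barrier counted from the separated molecules.

We begin with the dispersion term, staying with the geometry's own level: at B3LYP-D3(BJ)/def2-SVP, in electronic energy, the D3(BJ) dispersion term lowers the barrier, counted from the separated molecules, by 8.7 kcal/mol.

Now the shifts, level by level, and we go through the names in order. We keep the basis set and change to the next name on the board: set against B3LYP-D3(BJ)/def2-SVP, PBE0-D3(BJ)/def2-SVP//B3LYP-D3(BJ)/def2-SVP lowers the barrier, counted from the separated molecules, by 1.2 kcal/mol, both in electronic energy in the gas phase. Then the same name with the other basis set: set against B3LYP-D3(BJ)/def2-SVP, PBE0-D3(BJ)/def2-TZVP//B3LYP-D3(BJ)/def2-SVP raises the barrier, counted from the separated molecules, by 2.5 kcal/mol, both in electronic energy in the gas phase. Next on the board: set against B3LYP-D3(BJ)/def2-SVP, M06-2X/def2-TZVP//B3LYP-D3(BJ)/def2-SVP raises the barrier, counted from the separated molecules, by 6.0 kcal/mol, both in electronic energy in the gas phase. And the remaining one: set against B3LYP-D3(BJ)/def2-SVP, ωB97M-V/def2-TZVP//B3LYP-D3(BJ)/def2-SVP raises the barrier, counted from the separated molecules, by 5.3 kcal/mol, both in electronic energy in the gas phase.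

With the shifts written down, we can put the barriers themselves beside them. Our starting number is a barrier of 8.6 kcal/mol in electronic energy above the separated molecules at B3LYP-D3(BJ)/def2-SVP in the gas phase. Beside it on the board we write a barrier of 17.2 kcal/mol in electronic energy above the separated molecules at B3LYP/def2-SVP//B3LYP-D3(BJ)/def2-SVP in the gas phase. Going on in the same order as above, we obtain a barrier of 7.4 kcal/mol in electronic energy above the separated molecules at PBE0-D3(BJ)/def2-SVP//B3LYP-D3(BJ)/def2-SVP in the gas phase. After it stands a barrier of 11.1 kcal/mol in electronic energy above the separated molecules at PBE0-D3(BJ)/def2-TZVP//B3LYP-D3(BJ)/def2-SVP in the gas phase. The next line of the board holds a barrier of 14.5 kcal/mol in electronic energy above the separated molecules at M06-2X/def2-TZVP//B3LYP-D3(BJ)/def2-SVP in the gas phase. We close the column with a barrier of 13.9 kcal/mol in electronic energy above the separated molecules at ωB97M-V/def2-TZVP//B3LYP-D3(BJ)/def2-SVP in the gas phase.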